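What barrier does the step `C[C:5](C/[CH:8]=[CH:3]\N)=[O:7]>>C[C:5]12C[CH:8]1[CH:3](N)[O:7]2` have at each of four levels of theory, and how far do these numbers differ from one level to the next?

Two bonds have to be made, C5-C8 and C3-O7. C3-C8 drops to a single bond, and C5-O7 drops to a single bond. Read off the structures, the carbonyl carbon C5 of the ketone bonds to C8, the alkene carbon that bears the methylene group, and the carbonyl oxygen O7 bonds to C3, the alkene carbon that carries the amino group. The methylene carbon links C5 and C8 in the reactant, so the new bond C5-C8 closes a three-membered ring.

At the saddle point the reacting atoms C5, C8, C3 and O7 form a ring of four atoms. That saddle point and the minima on both sides were optimised at B3LYP-D3(BJ)/def2-SVP in the gas phase; each other level is a single point on those structures. Three questions are open. How high is the barrier at the geometry's own level? What do the other levels give for this saddle point? How far does each stand from the geometry's own level?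

Unless something else is named, an energy here is an electronic energy at B3LYP-D3(BJ)/def2-SVP in the gas phase, and a barrier is counted from the minimum at the reactant end of the path. The geometry's own level gives a barrier of 65.0 kcal/mol in electronic energy above the minimum at the reactant end of the path at B3LYP-D3(BJ)/def2-SVP in the gas phase. The first single point comes to a barrier of 64.8 kcal/mol in electronic energy above the minimum at the reactant end of the path at B3LYP/def2-SVP//B3LYP-D3(BJ)/def2-SVP in the gas phase. The second gives a barrier of 63.8 kcal/mol in electronic energy above the minimum at the reactant end of the path at M06-2X/def2-TZVP//B3LYP-D3(BJ)/def2-SVP in the gas phase. The third single point yields a barrier of 63.2 kcal/mol in electronic energy above the minimum at the reactant end of the path at ωB97M-V/def2-TZVP//B3LYP-D3(BJ)/def2-SVP in the gas phase.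

Now the reaction energies, in the same order of levels. The geometry's own level has a reaction energy of 36.3 kcal/mol in electronic energy between the minima at the two ends of the path at B3LYP-D3(BJ)/def2-SVP in the gas phase. The first single point comes to a reaction energy of 35.5 kcal/mol in electronic energy between the minima at the two ends of the path at B3LYP/def2-SVP//B3LYP-D3(BJ)/def2-SVP in the gas phase. The second gives a reaction energy of 29.8 kcal/mol in electronic energy between the minima at the two ends of the path at M06-2X/def2-TZVP//B3LYP-D3(BJ)/def2-SVP in the gas phase. The third yields a reaction energy of 30.8 kcal/mol in electronic energy between the minima at the two ends of the path at ωB97M-V/def2-TZVP//B3LYP-D3(BJ)/def2-SVP in the gas phase.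

The shifts of the barrier against the geometry's own level come in that order too, opening with the dispersion term. At B3LYP-D3(BJ)/def2-SVP, in electronic energy, the D3(BJ) dispersion term moves the barrier, counted from the minimum at the reactant end of the path, by 0.2 kcal/mol, which counts as about the same. Next in line, in electronic energy in the gas phase, the change from B3LYP-D3(BJ)/def2-SVP to M06-2X/def2-TZVP//B3LYP-D3(BJ)/def2-SVP lowers the barrier, counted from the minimum at the reactant end of the path, by 1.2 kcal/mol. For the third single point, in electronic energy in the gas phase, the change from B3LYP-D3(BJ)/def2-SVP to ωB97M-V/def2-TZVP//B3LYP-D3(BJ)/def2-SVP lowers the barrier, counted from the minimum at the reactant end of the path, by 1.8 kcal/mol.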